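In the reaction `C[n:9]1[n:6][n:3][c:2](-c2ccc(-c3ccc(F)cc3)o2)[n:5]1>>C[N-:9][N+:5]#[C:2]c1ccc(-c2ccc(F)cc2)o1.[N:6]#[N:3]`, a methyl group sits on N9 and a furan ring sits on C2. The step drawn here, read from left to right, is a loss of dinitrogen from a 2-substituted tetrazole to a nitrile imine. The reactant `C[n:9]1[n:6][n:3][c:2](-c2ccc(-c3ccc(F)cc3)o2)[n:5]1` holds a five-membered ring of four nitrogen atoms and one carbon atom. Around the ring run N9, N6, N3, C2 and N5, with N5 bonded to N9. The methyl group is the one substituent on a ring nitrogen; N6, N3 and N5 carry none. C2 is bonded to a furan carbon next to the furan oxygen, and the other carbon next to that oxygen carries a phenyl ring with a fluorine para to the furan. Two ring bonds break: C2-N3 and N9-N6. No pair of atoms is newly joined on the product side. The ring gives two separate molecules. One is dinitrogen, `[N:6]#[N:3]`, made up of N6 and N3, drawn with a triple bond between them. The other is the nitrile imine `C[N-:9][N+:5]#[C:2]c1ccc(-c2ccc(F)cc2)o1`, with an open chain of C2, N5 and N9. In it, C2 and N5 are joined by a triple bond as drawn, and N5 carries a formal positive charge. A single bond joins N5 to N9, which carries a formal negative charge. C2 has two neighbours in this molecule, N5 and the furan carbon, and N9 has two, N5 and the methyl carbon. The reactant as drawn has no formal charge. Reaction energies are differences between the separate, relaxed molecules of the two sides; both levels are run on one set of geometries, from B3LYP-D3(BJ)/def2-SVP; electronic energies in the gas phase are used throughout. For this step the calculation gives a reaction energy of 24.2 kcal/mol at B3LYP-D3(BJ)/def2-SVP and of 17.0 kcal/mol at B3LYP-D3(BJ)/def2-TZVP; the shift is -7.2 kcal/mol. Within the class, over 274 counted steps, the shift has a median of -7.1 kcal/mol, eight of ten from -7.6 kcal/mol to -6.4 kcal/mol; this step, one of those counted, lies inside that span. For a further step of this class, the estimate of the reaction energy at B3LYP-D3(BJ)/def2-TZVP is the value at B3LYP-D3(BJ)/def2-SVP less 7.1 kcal/mol, allowing 0.7 kcal/mol, as far as that span reaches from the median; it is the shift's spread that the margin measures: how near either level comes to the true value is another matter. For this step the rule yields 24.2 kcal/mol less 7.1 kcal/mol, that is 17.1 kcal/mol; the value computed at B3LYP-D3(BJ)/def2-TZVP is 17.0 kcal/mol, 0.1 kcal/mol away, inside the margin.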